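Which bonds have to change in `CC(C)[C:5]1=[CH:8][C@:3](C)([C:7](C)=O)[CH:2]=[CH:1]1>>CC(C)[C:5]1=[CH:1][CH:2]=[C:3](C)[C@H:8]1[C:7](C)=O`, and how high is the barrier to that change?

C7-C8 has to be made and C7-C3 has to be broken. As drawn, from left to right, this step is a [1,5]-sigmatropic shift of an acyl group around a cyclopentadiene ring.

Start with the reactant. Its ring has five carbons, in the sequence C5, C8, C3, C2, C1, with C1 joined back to C5. The ring holds two double bonds, C5-C8 and C1-C2, and C5-C1 links them. C3 stands between C8 and C2 on the other side of the ring. It is the one ring atom with four bonds to carbon and no hydrogen: it bears a methyl group and an acetyl group, and it is a stereocentre. C7 is the carbonyl carbon of that acetyl group, so the whole group hangs on the ring by C7-C3. C5 bears an isopropyl group, and C8, C2 and C1 each bear one hydrogen.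

C8 is a ring neighbour of C3, and C8 is the carbon that takes up C7. The methyl group and the oxygen on C7 stay on it, so the acetyl group arrives intact. Four ring bonds also change order. C3-C2 rises to a double bond, and C5-C1 rises to a double bond. C8-C5 drops to a single bond, and C1-C2 drops to a single bond.

The two structures are isomers, and the product still has a ring of five carbons. What is new in it is the pair of double bonds C3-C2 and C5-C1, linked by C1-C2. C8 now bears the acetyl group beside its hydrogen and is the new stereocentre, while C3 bears its methyl group alone.

Both barriers count from the reactant at its lowest located minimum, at B3LYP-D3(BJ)/def2-SVP, with geometries and harmonic frequencies of that level, as an ideal gas at 298.15 K and 1 atm; in this class one molecule passes through the saddle point.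

The Gibbs free energy of activation is the electronic barrier plus the changes in zero-point energy and thermal enthalpy, plus the entropy term, which is minus the temperature times the change in entropy.

A correction of -0.3 kcal/mol leads from 20.0 kcal/mol in electronic energy to 19.7 kcal/mol in free energy.

Over 145 counted reactions of the class: a median of -0.6 kcal/mol, -1.4 kcal/mol to +0.1 kcal/mol for four in five; here it lies inside that range.

Taking 0.6 kcal/mol off the electronic barrier of each of these reactions gave the one in free energy to within 0.8 kcal/mol in at least four cases in five: the margin to keep.

What the median correction gives here, 19.4 kcal/mol, misses the computed 19.7 kcal/mol by 0.3 kcal/mol: inside the margin.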